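On seeing `n12c(N3CCN(CC3)C)cccc2nc(C[N:5](CC)[C@@H]2c3c(cccn3)CCC2)c1.[CH2:6]([Cl:4])C(=O)NC>>CC[N@@+:5](Cc1cn2c(N3CCN(C)CC3)cccc2n1)([C@H]1CCCc2cccnc21)[CH2:6]C(=O)NC.[Cl-:4]`, the forecaster thought of two neutral molecules turning into a quaternary ammonium and a chloride ion. The change drawn is a halide displacement at carbon by a tertiary amine. N5 carries three carbon groups, and C6 is bonded to Cl4 and to the carbonyl carbon of the amide. N5-C6 forms and C6-Cl4 breaks.

What would a sceptic ask of that first thought? The forecaster reasoned that the separating charges would find poor support, which should raise the barrier. What might push the other way? The forecaster thought the neighbouring carbonyl should lower the barrier and reduce the stretching at C6-Cl4. It reasoned that the large substrate should help to support the growing positive charge. What might resist the new bond? The forecaster argued that the three carbon groups on N5 would make a fourth bond costly and keep N5-C6 longer than for a small amine. The forecaster reasoned that bringing two molecules together should also cost free energy. From this balance it expected a free-energy barrier, with C6-Cl4 stretched beyond its normal length and N5-C6 longer than in the product.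

What has to be known, then? Three things: the height of the barrier, the length of N5-C6 at the saddle point, and the length of C6-Cl4 there. And where do the numbers come from? Behind geometries and energies stands OrbMol v2 (a neural network potential). Values are gas-phase free energy (1 atm, 298 K, Grimme's treatment of low modes), counted from the separate molecules, except where stated.

How high is the climb? The calculation arrives at a barrier that comes to 36.0 kcal/mol. The blind forecast of 33.0 kcal/mol for the barrier came out 3.0 kcal/mol too low. The path was followed from a single starting conformer.

Can anything besides distance describe the two bonds? GFN2-xTB supplied charges and Wiberg bond orders. The structure at the top of the climb carries an N5-C6 bond order of 0.37 at the saddle, beside a C6-Cl4 bond order of 0.47. And what of charge on the two partners? The substrate has given up charge at the transition state, and the chloroacetamide has taken up charge at the transition state.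

Now the lengths, each of which needs a yardstick. What is the yardstick for the new bond? It is N5-C6 measuring 1.52 Å at the product end. Against it stands N5-C6 measuring 2.07 Å at the saddle point. The guess of 2.03 Å for N5-C6 was 0.04 Å too short. And the bond that breaks? Its yardstick is C6-Cl4 measuring 1.79 Å at the reactant end. Against that stands C6-Cl4 measuring 2.33 Å in the transition structure. The guess of 2.38 Å for C6-Cl4 was 0.05 Å too long. The potential mimics ωB97M-V/def2-TZVPD.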